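`FC(F)(F)c1cccc(-c2ccc[c:5]([N:7]=[N+:3]=[N-:6])[n:4]2)c1>>FC(F)(F)c1cccc(-c2ccc[c:5]3[n:7][n:3][n:6][n:4]23)c1`

`c1cc(-c2ccoc2)[n:4][c:5]([N:7]=[N+:3]=[N-:6])c1>>c1cc(-c2ccoc2)[n:4]2[n:6][n:3][n:7][c:5]2c1`

Read from left to right, both reactions drawn here are of one class: each is an azide-tetrazole ring closure.

The 3-(trifluoromethyl)phenyl member and the 3-furyl member share their core and their labels: a pyridine ring with N4 as its ring nitrogen, and an azide chain on the neighbouring ring carbon C5. The chain runs from C5 through N7 and N3 to the terminal N6, with a formal plus charge on N3 and a formal minus charge on N6. In both reactions the N4-N6 bond forms, and that is the one new bond; as drawn, none breaks. C5-N7 is drawn as the single link between ring and chain in the reactant and as a ring bond in the product. N3-N6 is drawn as the double bond at the end of the chain in the reactant and also as a ring bond in the product.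

The one change is the group on the other ring carbon bonded to N4, on the opposite side of N4 from C5. The 3-(trifluoromethyl)phenyl member carries a phenyl ring there, with a trifluoromethyl group at its meta position. The 3-furyl member carries a furan ring there. So the group stands next to N4, a reacting atom, and on no atom that gains a bond itself.

Each product has a new five-membered ring of C5, N7, N3, N6 and N4: a tetrazole ring fused to the pyridine ring, the two sharing C5 and N4. Each product is drawn with no formal charges.

Two barriers that lie 1.0 kcal/mol or less apart count as too close to call; a barrier means, for both members, the height above the reactant at its lowest located minimum; no structure is optimised anew in the solvent model: the geometries are the gas-phase ones; all barriers here are electronic energies from one level, B3LYP-D3(BJ)/def2-SVP.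

The 3-(trifluoromethyl)phenyl member comes to a barrier of 21.1 kcal/mol in the gas phase, the 3-furyl member to one of 19.6 kcal/mol; the 3-furyl member's is the lower by 1.5 kcal/mol.

The 3-(trifluoromethyl)phenyl member's barrier stands at 19.7 kcal/mol and the 3-furyl member's at 18.7 kcal/mol in a conductor-like polarizable continuum model of acetonitrile; at 1.0 kcal/mol apart the two are too close to call.

The 3-(trifluoromethyl)phenyl member's barrier moves by -1.4 kcal/mol from the gas phase to the conductor-like model of acetonitrile, the 3-furyl member's by -0.9 kcal/mol; the gap, the 3-furyl member's barrier less the 3-(trifluoromethyl)phenyl member's, goes from -1.5 kcal/mol to -1.0 kcal/mol: a move of 0.5 kcal/mol.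

Among 424 counted pairs that 368 reactions of the class form, the sizes of the moves have these medians: 1.0 kcal/mol for a barrier, 0.3 kcal/mol for a gap; for eight of ten gaps the move is 0.5 kcal/mol or less; counted over the 82 pairs whose gap is called in the gas phase: the same order in the conductor-like model of acetonitrile in 59, the other order in none, too close to call in 23; the count holds this pair too.

If a further pair of this class is in question, carry the gap over from the gas phase to the conductor-like model of acetonitrile unchanged and allow 0.5 kcal/mol, which covers eight cases of ten; the barriers themselves move at least twice as far: 1.0 kcal/mol in the median against 0.3 kcal/mol; these numbers are on the change of medium alone, not on how true the continuum model is.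

The gap of this pair moves by 0.5 kcal/mol, which lies within the 0.5 kcal/mol of eight in ten; the 3-furyl member has the lower barrier in the gas phase; in the conductor-like model of acetonitrile the two are too close to call.

How often such an estimate holds was counted on some computed cases of the class; for further cases it may hold less often.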